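Here is the step on the board, and I want you to read it from left to right: `CC(=O)c1ccc(-[c:9]2[n:7][s:1][c:6](=O)[o:3]2)s1>>CC(=O)c1ccc([C:9]#[N+:7][S-:1])s1.O=[C:6]=[O:3]`.

What went through the forecaster's mind at this drawing? The forecaster thought that the two breaking bonds were very different in kind.

As drawn, from left to right, this step is a loss of carbon dioxide from a 1,3,4-oxathiazol-2-one to a nitrile sulfide.

Read the structures with me. The ring has five atoms: C9, N7, S1, C6 and O3. C9 carries the thiophene ring with its acetyl group, and C6 carries a carbonyl oxygen outside the ring. Two bonds break, C9-O3 and S1-C6. C6 leaves with O3 and that oxygen as carbon dioxide, and C9, N7 and S1 remain as a chain, with C9-N7 drawn as a triple bond.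

What should you make of the two bonds? The forecaster reasoned that S1-C6 was the long, weak one, with a large and polarizable sulfur at one end. It reasoned that C9-O3 was a short, strong carbon-oxygen bond with some partial double-bond character. It expected S1-C6 to stretch much further than C9-O3 at the transition state. The transition state should be central, with both bonds stretched and neither yet gone.

And the height of the barrier? The forecaster reasoned that a genuine carbon-oxygen bond had to break. It argued that the ring would have to give up its stabilization as well. It expected the group on C9 to have a modest effect on the barrier. It concluded that the step would require heat. It guessed one value for the barrier and one length for each breaking bond.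

Now you leave the forecast and open the calculation. What does the ring look like at the start? The optimised ring has C9-O3 at 1.37 Å at the reactant end of the path and S1-C6 at 1.80 Å.

The path then reaches a saddle point with a single imaginary frequency of 438i cm-1. Its geometry has C9-O3 at 2.02 Å at the transition state.

The forecast of 1.80 Å for C9-O3 turned out 0.22 Å too short.

And the bond to sulfur? The same geometry has S1-C6 at 2.23 Å.

The forecast of 2.40 Å for S1-C6 turned out 0.17 Å too long. The guess that S1-C6 would stretch much further than C9-O3 does not hold: C9-O3 has stretched further.

You need energies next, so here is how they are counted. Unless something else is named, barriers are counted from the minimum at the reactant end of the path and given in electronic energy, in the gas phase, at ωB97M-V/def2-TZVP//B3LYP-D3(BJ)/def2-SVP.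

The whole step carries an 18.3 kcal/mol reaction energy in electronic energy between the minima at the two ends of the path at ωB97M-V/def2-TZVP//B3LYP-D3(BJ)/def2-SVP in the gas phase.

How high is the climb to the saddle point? The calculation gives a barrier of 43.3 kcal/mol in electronic energy above the minimum at the reactant end of the path at ωB97M-V/def2-TZVP//B3LYP-D3(BJ)/def2-SVP in the gas phase.

The blind forecast of 32.0 kcal/mol for the barrier in electronic energy above the minimum at the reactant end of the path at ωB97M-V/def2-TZVP//B3LYP-D3(BJ)/def2-SVP in the gas phase turned out 11.3 kcal/mol too low.

Now go back to the saddle point and ask how far each bond has come. The charges are IAO charges and the bond orders are of Wiberg's kind, in the IAO basis, at B3LYP-D3(BJ)/def2-SVP.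

The two breaking bonds show a bond order of 0.28 for C9-O3 at the transition state and a bond order of 0.50 for S1-C6. Two other bonds of the ring stand at a bond order of 2.18 for C9-N7 and a bond order of 1.55 for C6-O3.

Counted as progress, C9-O3 has made 73% of its change in bond order, and S1-C6 has made 52% of its change in bond order. At the transition state, C9-O3 is further along than S1-C6. On average the two breaking bonds stand at 62% of their change in bond order at the transition state. The calculation also reports a synchronicity of 0.83 at the transition state.

And the motion across the barrier? Of the stretching of the two breaking bonds in the imaginary mode, C9-O3 makes up 58%, and of the stretching of the two breaking bonds in the imaginary mode, S1-C6 makes up 42%.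

What do the atoms at the breaking bonds carry? Sulfur has 0.36 e on S1 at the reactant end of the path against 0.11 e on S1 at the transition state, and the ring oxygen has -0.29 e on O3 at the reactant end of the path against -0.42 e on O3 at the transition state.

So where on the path does the saddle point stand? The blind forecast that the transition state would be central does not hold: the transition state is late.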